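The 3-(trifluoromethyl)phenyl member: `FC(F)(F)c1cccc(/[CH:9]=[CH:3]/[CH2:4][Si:5](F)(F)F)c1>>FC(F)(F)c1cccc([C@@H:9]([CH:3]=[CH2:4])[Si:5](F)(F)F)c1`. The trifluoromethyl member: `FC(F)(F)/[CH:9]=[CH:3]/[CH2:4][Si:5](F)(F)F>>FC(F)(F)[C@@H:9]([CH:3]=[CH2:4])[Si:5](F)(F)F`. One class holds both reactions shown: taken from left to right as drawn, either one is a 1,3-silyl shift of an allylsilane.

Both reactions share one framework: a three-carbon chain labelled C9, C3 and C4, and a trifluorosilyl group with its silicon atom labelled Si5. On the left-hand side of each reaction stands an allylsilane with a double bond between C9 and C3, and with Si5 bonded to the methylene carbon C4. On the right-hand side stands an isomer of that molecule, in which Si5 is bonded to C9, C9 is a stereocentre, and C4 is the terminal methylene of a vinyl group. The right-hand side has the new bond Si5-C9, and Si5-C4 is lost. C3-C9 drops to a single bond, and C4-C3 rises to a double bond.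

The one group that is changed stands on C9, an atom whose bonds change. In the 3-(trifluoromethyl)phenyl member it is a benzene ring, bonded to C9 through a ring carbon and bearing a trifluoromethyl substituent meta to that carbon. In the trifluoromethyl member it is a trifluoromethyl group, bonded to C9 through its own carbon. On the left-hand side this group sits on an alkene carbon, two bonds from C4. On the right-hand side it sits on the carbon that holds Si5, next to C3.

One definition serves both members: right-hand side less left-hand side, taken between the reactant and the product, each at its lowest located minimum; what is compared throughout is the electronic reaction energy in the gas phase; reactants and products keep the structures optimised at B3LYP-D3(BJ)/def2-SVP, at whichever level their energy is computed; two reaction energies within 1.0 kcal/mol of each other are too close to call; otherwise the more negative one is named as the lower. Taken at B3LYP-D3(BJ)/def2-SVP, the reaction energy is 6.0 kcal/mol in the 3-(trifluoromethyl)phenyl member's case and 2.5 kcal/mol in the trifluoromethyl member's; the two differ by 3.5 kcal/mol, with the trifluoromethyl member the lower. At ωB97M-V/def2-TZVP the 3-(trifluoromethyl)phenyl member shows a reaction energy of 5.7 kcal/mol, the trifluoromethyl member one of 3.2 kcal/mol; the two differ by 2.5 kcal/mol, with the trifluoromethyl member the lower. The difference, the trifluoromethyl member's reaction energy less the 3-(trifluoromethyl)phenyl member's, is what a formal exchange would cost or give: the trifluoromethyl member's reaction forwards together with the 3-(trifluoromethyl)phenyl member's backwards. On going from B3LYP-D3(BJ)/def2-SVP to ωB97M-V/def2-TZVP the reaction energy of the 3-(trifluoromethyl)phenyl member shifts by -0.3 kcal/mol, the one of the trifluoromethyl member by +0.7 kcal/mol: the difference goes from -3.5 kcal/mol to -2.5 kcal/mol, a change of 1.0 kcal/mol. Within the class (245 counted pairs from 186 reactions), the median shift of a reaction energy is 0.8 kcal/mol in size, the median change of a difference 0.6 kcal/mol; eight in ten differences change by 1.6 kcal/mol or less; 137 pairs can be ranked at B3LYP-D3(BJ)/def2-SVP, and at ωB97M-V/def2-TZVP the ranking is unchanged in 94, reversed in none and lost, as too close, in 43; this pair is part of that count. If the pair is a new one of this class, the difference at B3LYP-D3(BJ)/def2-SVP is kept as the estimate at ωB97M-V/def2-TZVP, with 1.6 kcal/mol either way covering eight cases out of ten; of the 137 ranked pairs the ranking survives in 94; the 0.6 kcal/mol of a difference compares with 0.8 kcal/mol for a reaction energy on its own: larger, though not double; the 1.6 kcal/mol reflects how the differences scatter, not how accurate either level is. This pair: a change of 1.0 kcal/mol in the difference, within the 1.6 kcal/mol that covers eight pairs in ten; the ranking is the same both times: the trifluoromethyl member lies lower at B3LYP-D3(BJ)/def2-SVP and at ωB97M-V/def2-TZVP.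

How often such an estimate holds was counted on some computed cases of the class; for further cases it may hold less often.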